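`CC(C)[C:6](=[CH2:1])[CH2:7][S@@:4](C)=[O:9]`

An isopropyl group sits on C6 and a methyl group on S4 in the step as drawn, `CC(C)[C:6](=[CH2:1])[CH2:7][S@@:4](C)=[O:9]>>CC(C)[C:6]([CH2:1][O:9][S:4]C)=[CH2:7]`. As drawn, from left to right, this step is a [2,3]-sigmatropic rearrangement of an allylic sulfoxide or selenoxide (the Mislow-Evans type). The reactant, `[CH2:1]=[C:6]([CH2:7][S@@:4](C)=[O:9])C(C)C`, is an allylic sulfoxide: C6 carries a terminal methylene, C1, through a double bond and another methylene, C7, through a single bond, and C7 is bonded to S4, which bears O9 through a double bond. A configuration is drawn at S4 in this molecule. The product, `[CH2:7]=[C:6]([CH2:1][O:9][S:4]C)C(C)C`, is an allylic sulfenate ester, with O9 bonded to C1 and to S4, and its S4 has no drawn configuration. The new bond C1-O9 forms, and C7-S4 breaks. C6-C7 rises to a double bond, C1-C6 drops to a single bond and S4-O9 drops to a single bond. At the saddle point, C1, C6, C7, S4 and O9 form a ring of five atoms. The level is B3LYP-D3(BJ)/def2-SVP throughout, and the kind of energy is electronic; every barrier is taken from the reactant at its lowest located minimum; nothing was optimised in a solvent model: the gas-phase geometries are kept, and the energy in such a model is computed on them as they are. In the gas phase this step's barrier is 13.7 kcal/mol; in a conductor-like polarizable continuum model of acetonitrile it is 16.9 kcal/mol, a shift of +3.2 kcal/mol with the change of medium. Looking at all 157 counted steps of this class, the median shift of the barrier is +2.8 kcal/mol; eight of ten lie between +1.9 kcal/mol and +3.4 kcal/mol; this step, itself counted, lies within that span. With a further step of the class in view, the barrier in the conductor-like model of acetonitrile is estimated as the one in the gas phase plus 2.8 kcal/mol; the margin on that is 0.9 kcal/mol, the farthest that the span runs from its median; such a margin leaves the continuum model's own error aside. This step's barrier by the rule is 13.7 kcal/mol plus 2.8 kcal/mol, which is 16.5 kcal/mol; the barrier computed in the conductor-like model of acetonitrile is 16.9 kcal/mol; the gap, 0.4 kcal/mol, lies inside the margin; without the 2.8 kcal/mol of the rule the gap is 3.2 kcal/mol. B3LYP-D3(BJ)/def2-SVP puts this step's gas-phase barrier too low: on the same geometries ωB97M-V/def2-TZVP gives 28.2 kcal/mol.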